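`N[C:3](=[N:8][CH:2]=O)[NH2:1]`

Which bonds have to be made and broken among N1, C2, C3 and N8? Read the reaction as drawn, with those four labels on it: `N[C:3](=[N:8][CH:2]=O)[NH2:1]>>N[C:3]#[N:8].O=[CH:2][NH2:1]`. The steps of one class all share one pattern of changing bonds between the same elements; in this step a carbon-nitrogen bond forms, two carbon-nitrogen bonds break and a carbon-nitrogen double bond becomes a triple bond; the members are steps that start from one molecule, taken from a public data set and computed anew. Of a structure only the changing bonds, and which of them have an atom in common, decide on membership; 9 non-hydrogen atoms is the largest member's size.

What do you have on the left? A guanidine with a formyl group on its imine nitrogen. C3 carries two amino groups, one of them with its nitrogen labelled N1, and a double bond to N8. N1 bears two hydrogens. N8 bears no hydrogen, and its other neighbour is C2, the formyl carbon, which carries one hydrogen and a double bond to oxygen. Notice how N1 and C2 are related: they share no bond, and N1 is linked to C2 through C3 and N8.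

Now, what changes? One bond forms, N1-C2. Two bonds break, C2-N8 and C3-N1. And C3-N8 rises to a triple bond. At the saddle point these reacting atoms form a ring of four atoms. And what is new on the right? You now have two molecules: formamide, where C2 bears N1 with its two hydrogens, and cyanamide, where N8 bears nothing beyond C3 and C3 bears one amino group.

In this class one molecule passes through the saddle point; its barriers here are measured from the minimum at the reactant end of the path, at B3LYP-D3(BJ)/def2-SVP, gas phase, on that level's own geometries and harmonic frequencies. To the electronic barrier is added the change in zero-point energy, the energy that a molecule's vibrations keep even at absolute zero. In electronic energy the barrier is 77.7 kcal/mol, with zero-point energy 75.7 kcal/mol: this step's correction comes to -2.0 kcal/mol. 36 steps counted for the class: a median correction of -2.2 kcal/mol, four in five between -2.9 kcal/mol and -1.9 kcal/mol; this step's correction lies inside that range. On a further step of the class take 2.2 kcal/mol off the electronic barrier and keep a margin of 0.7 kcal/mol: that held in at least four of five counted steps. 77.7 kcal/mol less 2.2 kcal/mol leaves 75.5 kcal/mol; computed: 75.7 kcal/mol; the gap, 0.2 kcal/mol, lies inside the margin.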